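In `CC[C:9](CC)([CH2:3]C=O)[S@:7](C)=[O:1]>>CC[C:9](CC)=[CH:3]C=O.C[S:7][OH:1]`, the carbon C9 on the left carries two ethyl groups, the sulfur S7 and the carbon C3. C3 carries the hydrogen H3 and a formyl group, and S7 carries a methyl group and the oxygen O1. H3 therefore stands on the carbon next to the one that bears sulfur, and O1 stands on that sulfur. On the right, the former H3 sits on O1 in `C[S:7][OH:1]`, and C9 and C3 are joined by a double bond in `CC[C:9](=[CH:3]C=O)CC`. H3-O1 forms, while H3-C3 and C9-S7 break, C3-C9 rises to a double bond, and S7-O1 drops to a single bond. As drawn, from left to right, this step is a sulfoxide syn elimination. The transition state has the s-cis shape: the non-reacting carbonyl group on C3 has its oxygen on the same side of its bond to C3 as the forming double bond C3-C9.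

The saddle point and the minima on both sides were optimised at B3LYP-D3(BJ)/def2-SVP, and every other level here is a single point on those geometries. How high is the barrier at each level, and how far does it differ from one level to another? Which sign does the reaction energy carry at each? This discussion covers one saddle point and passes no judgement on which level is right. Unless the sentence names something else, read every energy as electronic energy at B3LYP-D3(BJ)/def2-SVP in the gas phase and every barrier as measured from the reactant at its lowest located minimum.

The shifts come first, beginning with the two levels in the functional family of the geometry's own level. Set against B3LYP-D3(BJ)/def2-SVP, B3LYP/6-31G(d)//B3LYP-D3(BJ)/def2-SVP raises the barrier, counted from the reactant at its lowest located minimum, by 3.3 kcal/mol (this shift includes the effect of dropping the dispersion correction); both barriers are in electronic energy in the gas phase. The second level in that family uses a different basis set. Set against B3LYP-D3(BJ)/def2-SVP, B3LYP-D3(BJ)/def2-TZVP//B3LYP-D3(BJ)/def2-SVP raises the barrier, counted from the reactant at its lowest located minimum, by 5.1 kcal/mol; both barriers are in electronic energy in the gas phase. The next level uses the basis set of the first shift under another functional. Set against B3LYP-D3(BJ)/def2-SVP, M06-2X/6-31G(d)//B3LYP-D3(BJ)/def2-SVP raises the barrier, counted from the reactant at its lowest located minimum, by 4.8 kcal/mol; both barriers are in electronic energy in the gas phase. The last level uses the basis set of the second shift under a third functional. Set against B3LYP-D3(BJ)/def2-SVP, PBE0-D3(BJ)/def2-TZVP//B3LYP-D3(BJ)/def2-SVP raises the barrier, counted from the reactant at its lowest located minimum, by 4.9 kcal/mol; both barriers are in electronic energy in the gas phase.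

Now the barriers themselves, with the geometry's own level at the head and the others in the same order. In the calculation, keeping the structures of the saddle point and of the minima on both sides as B3LYP-D3(BJ)/def2-SVP gave them, the barrier in electronic energy above the reactant at its lowest located minimum in the gas phase is 12.2 kcal/mol at B3LYP-D3(BJ)/def2-SVP, 15.5 kcal/mol at B3LYP/6-31G(d), 17.3 kcal/mol at B3LYP-D3(BJ)/def2-TZVP, 17.0 kcal/mol at M06-2X/6-31G(d) and 17.1 kcal/mol at PBE0-D3(BJ)/def2-TZVP.

Now the reaction energies, in that order again. The geometry's own level assigns the step a 6.6 kcal/mol reaction energy at B3LYP-D3(BJ)/def2-SVP in the gas phase, in electronic energy, between the separate, relaxed molecules of the two sides. Next stands a -1.5 kcal/mol reaction energy at B3LYP/6-31G(d)//B3LYP-D3(BJ)/def2-SVP in the gas phase, in electronic energy, between the separate, relaxed molecules of the two sides. The remaining levels give a 10.0 kcal/mol reaction energy at B3LYP-D3(BJ)/def2-TZVP//B3LYP-D3(BJ)/def2-SVP in the gas phase, in electronic energy, between the separate, relaxed molecules of the two sides, an 8.5 kcal/mol reaction energy at M06-2X/6-31G(d)//B3LYP-D3(BJ)/def2-SVP in the gas phase, in electronic energy, between the separate, relaxed molecules of the two sides and a 15.3 kcal/mol reaction energy at PBE0-D3(BJ)/def2-TZVP//B3LYP-D3(BJ)/def2-SVP in the gas phase, in electronic energy, between the separate, relaxed molecules of the two sides.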